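The drawn structures come first: `c1c(/[CH:9]=[CH:4]/C(OCC)=O)c(n2c(n1)/C(=N/Nc1ccccc1)CC[C@H]2C)=O.[cH:2]1[cH:7][cH:5][cH:1]o1>>C1(/CC[C@H](n2c(c([C@H:9]3[C@@H:4]([C@@H:2]4O[C@H:1]3[CH:5]=[CH:7]4)C(=O)OCC)cnc21)=O)C)=N/Nc1ccccc1`. The substrate carries a trans alkene, C4-C9, with the ethyl ester group on C4 and a fused ring system on C9. That ring system also bears a methyl group and a nitrogen-nitrogen chain ending in a phenyl ring. In the furan, the oxygen sits between C1 and C2, and C5 and C7 complete the ring. Two new bonds form, C9-C1 and C4-C2. C4-C9, C1-C5 and C7-C2 become single, and C5-C7 turns into a double bond. In the product the oxygen bridges C1 and C2.

In kind, the step is a Diels-Alder reaction.

The forecaster saw the structures, the changing bonds, the method and what was asked, and no number. The forecaster reasoned that the furan should give up the stabilisation of its ring, and that the new bonds should only partly repay this loss. The forecaster judged that the ester group should activate the alkene, and that the ring on C9 should do so more moderately. It expected substituents on both alkene carbons to offer some resistance. It also expected the flat substrate to stack well with the furan, and it reasoned that losing this attraction should add to the barrier.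

For the two new bonds, the forecaster reasoned that the ester group should make C9 the more electrophilic alkene carbon. It expected the ring on C9 to pull the other way with less force than the ester group. It reasoned that C1 should attack C9, and that C9-C1 should be shorter than C4-C2 at the saddle. It expected negative charge to develop on C4, where the ester group should stabilise it. It reasoned that the size of the ring on C9 and its opposing pull should limit this imbalance.

Now to the calculation. OrbMol v2 (a neural network potential) gave the energies and structures. The potential was fitted to ωB97M-V/def2-TZVPD. Geometries and energies both include a correction from a small network trained on related steps at the potential's target DFT level. Counting starts at the complex of both partners, with gas-phase electronic energy.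

The step as a whole comes with a -4.4 kcal/mol reaction energy between the two end minima. The climb itself comes out as a 25.8 kcal/mol barrier. The blind guess of 25.0 kcal/mol for the barrier was 0.8 kcal/mol too low. One conformer and arrangement of the partners was followed, and a lower one may exist.

Next comes the geometry, and the two new bonds as they finally stand: the calculation returns a C9-C1 distance of 1.57 Å at the product end and C4-C2 measuring 1.57 Å in the path's last minimum. Charges and Wiberg bond orders come from GFN2-xTB. The two bonds being made show C9-C1 with a bond order of 0.39 at the transition state and C4-C2 with a bond order of 0.36. The old alkene bond appears as C4-C9 with a bond order of 1.38. Around the furan ring the computation shows C1-C5 with a bond order of 1.28, C5-C7 with a bond order of 1.57 and C7-C2 with a bond order of 1.29. Between the two molecules, the substrate has taken up electron density at the transition state, and the furan has given up electron density at the saddle point.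

Now the distances across the gap between the two molecules. The computed structure shows a C9-C1 length of 2.06 Å at the transition state. The guess of 2.10 Å for C9-C1 ended up 0.04 Å too long. For the other new bond the computed structure shows C4-C2 at 2.12 Å at the saddle point. The guess of 2.33 Å for C4-C2 came out 0.21 Å too long. The carbonyl group on the alkene lies away from the diene (exo), and the other approach is not told here.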